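`CC(=O)N(C)[C:8]1=[CH:9][C@H:4]2O[C@@H:2]1[CH:6]=[CH:1]2`

A: Start at the drawn atoms. C8 carries an amide nitrogen that bears a methyl group and an acetyl group, and C8 has a double bond to C9, which holds one hydrogen. C2 and C4 are the bridgeheads, each with one hydrogen, and a ring oxygen links them. C2 is bonded to C8 and C6, C4 is bonded to C9 and C1, and C1 and C6 share a second double bond. The step as drawn is `CC(=O)N(C)[C:8]1=[CH:9][C@H:4]2O[C@@H:2]1[CH:6]=[CH:1]2>>CC(=O)N(C)[c:8]1[cH:9][cH:4]o[cH:2]1.[CH:1]#[CH:6]`.

B: Which bonds must go?

A: C4-C1 breaks, and C2-C6 breaks. C1 and C6 leave as `C#C`. What stays behind is `CC(=O)N(C)c1ccoc1`, a five-membered ring of four carbons and the oxygen, with the amide group still in place.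

A: The step drawn here, read from left to right, is a retro-Diels-Alder loss of an alkyne from a 7-oxanorbornadiene to a furan.

B: Then the questions. How high is the saddle point? From which starting point is that height counted? What becomes of the number at other levels on the same geometries, and in a continuum solvent?

A: Energies are given in electronic energy at ωB97M-V/def2-TZVP//B3LYP-D3(BJ)/def2-SVP in the gas phase, unless something else is named, and a barrier is counted from the reactant at its lowest located minimum. In the calculation the saddle point shows a barrier of 43.4 kcal/mol in electronic energy above the reactant at its lowest located minimum at ωB97M-V/def2-TZVP//B3LYP-D3(BJ)/def2-SVP in the gas phase.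

B: That count begins at the reactant's lowest minimum. The path itself has a minimum at its reactant end. What does the count give from there?

A: Starting there, the saddle point shows a barrier of 41.5 kcal/mol in electronic energy above the minimum at the reactant end of the path at ωB97M-V/def2-TZVP//B3LYP-D3(BJ)/def2-SVP in the gas phase.

B: That makes two starting points for one saddle point. Now hold the geometries and change the level. What comes out?

A: On the geometries optimised at B3LYP-D3(BJ)/def2-SVP, the saddle point's and those of the minima on both sides, the barrier in electronic energy above the reactant at its lowest located minimum in the gas phase comes to 38.6 kcal/mol at B3LYP-D3(BJ)/def2-SVP, 41.1 kcal/mol at B3LYP/6-31G(d), 44.1 kcal/mol at PBE0-D3(BJ)/def2-SVP, 42.9 kcal/mol at PBE0-D3(BJ)/def2-TZVP and 43.4 kcal/mol at ωB97M-V/def2-TZVP.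

B: What is the shift for each one, set against the level of the geometries themselves?

A: First, in electronic energy in the gas phase, the change from B3LYP-D3(BJ)/def2-SVP to B3LYP/6-31G(d)//B3LYP-D3(BJ)/def2-SVP raises the barrier, counted from the reactant at its lowest located minimum, by 2.5 kcal/mol. Next, in electronic energy in the gas phase, the change from B3LYP-D3(BJ)/def2-SVP to PBE0-D3(BJ)/def2-SVP//B3LYP-D3(BJ)/def2-SVP raises the barrier, counted from the reactant at its lowest located minimum, by 5.5 kcal/mol. Then, in electronic energy in the gas phase, the change from B3LYP-D3(BJ)/def2-SVP to PBE0-D3(BJ)/def2-TZVP//B3LYP-D3(BJ)/def2-SVP raises the barrier, counted from the reactant at its lowest located minimum, by 4.3 kcal/mol.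

B: What does a continuum solvent do to the count?

A: Four settings cover that. First, going from the gas phase to a conductor-like polarizable continuum model of acetonitrile at B3LYP-D3(BJ)/def2-SVP, in electronic energy, moves the barrier, counted from the reactant at its lowest located minimum, by 0.4 kcal/mol, which counts as about the same. Next, going from the gas phase to the SMD (solvation model based on density) continuum model of acetonitrile at B3LYP-D3(BJ)/def2-SVP, in electronic energy, raises the barrier, counted from the reactant at its lowest located minimum, by 1.8 kcal/mol. Then, going from the gas phase to a conductor-like polarizable continuum model of toluene at B3LYP-D3(BJ)/def2-SVP, in electronic energy, moves the barrier, counted from the reactant at its lowest located minimum, by 0.2 kcal/mol, which counts as about the same. Finally, going from the gas phase to the SMD (solvation model based on density) continuum model of toluene at B3LYP-D3(BJ)/def2-SVP, in electronic energy, raises the barrier, counted from the reactant at its lowest located minimum, by 1.8 kcal/mol.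

B: Where does the step lead?

A: The calculation gives a reaction energy of 13.5 kcal/mol in electronic energy between the minima at the two ends of the path at B3LYP-D3(BJ)/def2-SVP in the gas phase. The step has a reaction energy of 15.5 kcal/mol in electronic energy between the minima at the two ends of the path at ωB97M-V/def2-TZVP//B3LYP-D3(BJ)/def2-SVP in the gas phase.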